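In `C/[CH:7]=[CH:5]/[CH2:4][SiH2:9]c1cc(F)cc(F)c1>>C[C@H:7]([CH:5]=[CH2:4])[SiH2:9]c1cc(F)cc(F)c1`, Si9-C7 forms and Si9-C4 breaks. The step drawn here, read from left to right, is a 1,3-silyl shift of an allylsilane.

The reactant is a silane with one four-carbon chain on silicon. Si9 carries two hydrogens, an aryl ring and the methylene carbon C4. The aryl ring is a benzene ring with two fluorines, each meta to silicon, and none of its bonds changes in this step. C4 is joined to C5 by a single bond, and C5 is joined to C7 by a double bond, drawn trans. C5 carries one hydrogen. C7 carries one hydrogen and a methyl group, the one carbon of the chain outside the allyl unit. So the three reacting carbons run C4, C5, C7, with silicon on one end of that unit and the methyl group on the other.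

In the step, Si9-C4 breaks and Si9-C7 forms, so silicon changes ends of the allyl unit and keeps its two hydrogens and its aryl ring. C5-C7 drops to a single bond, and C4-C5 rises to a double bond. Reactant and product are isomers. New in the product is a terminal vinyl group, with C4 as its methylene end, now free of silicon. C7 now bears Si9, the methyl group, one hydrogen and C5: four different groups, which makes it a stereocentre, drawn as one configuration.

On geometries from B3LYP-D3(BJ)/def2-SVP throughout: electronic energies in the gas phase, with barriers from the reactant at its lowest located minimum. Between B3LYP-D3(BJ)/def2-SVP and B3LYP-D3(BJ)/def2-TZVP this step's barrier moves by -1.5 kcal/mol: from 48.7 kcal/mol to 47.2 kcal/mol. Among the 34 steps of its class computed alike the median move is -1.3 kcal/mol; between -1.6 kcal/mol and -1.1 kcal/mol lie eight of ten: this step lies inside that span. What to allow for on a next step of this class computed alike: 0.3 kcal/mol around the barrier at B3LYP-D3(BJ)/def2-SVP with the class's median added, as in eight of ten or more of these steps. On this step itself 48.7 kcal/mol with the median added gives 47.4 kcal/mol, 0.2 kcal/mol from the 47.2 kcal/mol at B3LYP-D3(BJ)/def2-TZVP: within that allowance.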